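`Brc1ccc([C:2]#[N+:8][CH2-:7])cc1.CN(C)[C:5]#[N:9]`

The bonds that have to be made, C2-C5 and C7-N9, are read from the labels of the reaction as drawn, `Brc1ccc([C:2]#[N+:8][CH2-:7])cc1.CN(C)[C:5]#[N:9]>>CN(C)[C:5]1=[N:9][CH2:7][N:8]=[C:2]1c1ccc(Br)cc1`. The step drawn here, read from left to right, is a 1,3-dipolar cycloaddition of a nitrile ylide to a cyano group. The nitrile ylide is a chain of three atoms: C2 is joined to N8 by a triple bond and N8 to C7 by a single bond. The formal positive charge stands on N8 and the formal negative charge on C7. C7 is a methylene end with two hydrogens, and C2 carries a para-bromophenyl group as its one substituent. The partner is dimethylcyanamide, whose cyano group has C5 triple-bonded to N9. C5 carries a dimethylamino group through its nitrogen, and N9 is the terminal atom, with no substituent. The two new bonds link both ends of the chain to the two atoms of the cyano group. The cyano bond C5-N9, triple in the reactant, is a double bond in the product. That product has a new five-membered ring of C2, C5, N9, C7 and N8 and carries no formal charges. In it C2 bears the para-bromophenyl group and a double bond to N8, C5 bears the dimethylamino group and a double bond to N9, and C7, with its two hydrogens, stands between the two ring nitrogens. Measured from the separated molecules, the two barriers share one level, B3LYP-D3(BJ)/def2-SVP, which also gave geometries and harmonic frequencies; each gas counts as ideal, 1 atm, 298.15 K; in this class two molecules meet at the saddle point. From electronic to Gibbs free energy a barrier adds three changes: zero-point energy, thermal enthalpy, and entropy times minus the temperature. In electronic energy the barrier is 8.7 kcal/mol, in free energy 23.1 kcal/mol: this step's correction comes to +14.4 kcal/mol. Two molecules become one unit at the saddle point, so free motion turns into vibration: the entropy term alone comes to +13.5 kcal/mol. The class is counted over 34 steps: their median correction is +13.3 kcal/mol, and four in five of them fall between +12.7 kcal/mol and +14.2 kcal/mol; the step told here lies over that range. On a further step of the class add 13.3 kcal/mol to the electronic barrier and keep a margin of 0.9 kcal/mol: that held in at least four of five counted steps. Here: 22.0 kcal/mol by the sum, 23.1 kcal/mol by the calculation: 1.1 kcal/mol apart, outside the margin.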